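The step is drawn as `c1ccc(CC[C:4]#[CH:7])cc1.C[S:2][OH:8]>>C[S@:2](/[CH:7]=[CH:4]/CCc1ccccc1)=[O:8]`. C7 is the terminal carbon of the alkyne and carries one hydrogen, while C4 carries a two-carbon chain that ends in a phenyl ring. In the second reactant, S2 carries a methyl group and O8, and O8 carries H8. As drawn, from left to right, this step is a syn addition of a sulfenic acid to an alkyne over five centres, giving the vinyl sulfoxide. The two reactants are the alkyne `[CH:7]#[C:4]CCc1ccccc1` and the sulfenic acid `C[S:2][OH:8]`; the product `C[S@@:2](=[O:8])/[CH:7]=[CH:4]/CCc1ccccc1` is a single molecule that holds the atoms of both. Two bonds are new on the product side: C7-S2 joins the terminal carbon to sulfur, and C4-H8 joins the chain-bearing carbon to hydrogen. O8-H8 is gone, as H8 passes from O8 to C4. C4-C7, a triple bond in the alkyne, is drawn as a double bond in the product. The sulfur-oxygen bond, single in the acid, is drawn double in the product, where S2 carries the methyl group, O8 and C7 and is drawn with a defined configuration. Across the new double bond, S2 and H8 stand on the same side, and S2 and the chain stand on opposite sides. By reaction energy is meant the difference between the separate, relaxed molecules of the two sides; the geometries come from B3LYP-D3(BJ)/def2-SVP and stay the same at both levels; the energies are electronic, in the gas phase. This step's reaction energy reads -27.7 kcal/mol at M06-2X/def2-TZVP and -30.8 kcal/mol at ωB97M-V/def2-TZVP; the shift is -3.1 kcal/mol. Among the 289 steps counted for this class, the same change of level shifts the reaction energy by -2.9 kcal/mol in the median, by -3.4 kcal/mol to -2.6 kcal/mol in eight of ten; this step, one of those counted, lies inside that span. Given a further step of the class, its reaction energy at M06-2X/def2-TZVP less 2.9 kcal/mol stands for the one at ωB97M-V/def2-TZVP, give or take 0.5 kcal/mol (how far that span reaches from its median); such a margin covers the move from one level to the other and says nothing of the error left at the second. On this step: -27.7 kcal/mol less 2.9 kcal/mol gives -30.6 kcal/mol; the calculation at ωB97M-V/def2-TZVP has -30.8 kcal/mol; the difference, 0.2 kcal/mol, is inside the margin.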